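Settle in, and look at what the two paths share. They begin from one molecule, `CO[C:8](=O)[C@@:5]1(C)[CH:7]=[CH:1][CH:9]=[C:6]1[N+](=O)[O-]`. You are looking at a five-membered carbon ring with two ring double bonds and an ester group on a ring carbon that has no double bond. Read the labels with me. C5 is that carbon: it carries a methyl group and the ester group, whose carbonyl carbon is C8. The double bonds are C7-C1 and C9-C6, and the nitro group stands on C6.

What else do the paths have in common? Each one breaks C8-C5, and the ester group moves as a unit to a ring neighbour of C5, while the methyl group stays on C5. How many neighbours does C5 have in the ring? Two, C6 and C7, and there lies the fork.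

Take the shift onto the substituted carbon, drawn as `CO[C:8](=O)[C@@:5]1(C)[CH:7]=[CH:1][CH:9]=[C:6]1[N+](=O)[O-]>>CO[C:8](=O)[C@@:6]1([N+](=O)[O-])[C:5](C)=[CH:7][CH:1]=[CH:9]1`. Here C8-C6 forms. C6 then carries both the ester group and the nitro group, in `CO[C:8](=O)[C@:6]1([N+](=O)[O-])[CH:9]=[CH:1][CH:7]=[C:5]1C`. The ring double bonds move as well: C5-C7 and C9-C1 rise to double bonds, while C6-C9 and C1-C7 drop to single bonds.

Now the shift away from the group, drawn as `CO[C:8](=O)[C@@:5]1(C)[CH:7]=[CH:1][CH:9]=[C:6]1[N+](=O)[O-]>>CO[C:8](=O)[C@@H:7]1[C:5](C)=[C:6]([N+](=O)[O-])[CH:9]=[CH:1]1`. Here C8-C7 forms, on the neighbour of C5 that carries a hydrogen and no nitro group. The nitro group stays on C6, and the product is `CO[C:8](=O)[C@H:7]1[CH:1]=[CH:9][C:6]([N+](=O)[O-])=[C:5]1C`. Again the ring double bonds move: C5-C6 and C1-C9 rise to double bonds, while C7-C1 and C9-C6 drop to single bonds. Notice that C5 carries a ring double bond in either product.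

Three things are open. How do the distances around C8 look at each transition state? How high is each barrier above the shared reactant? And where does each shift end in reaction energy?

One convention for what comes next: by bond order is meant the Wiberg bond order in the IAO basis, by charge the IAO charge, at B3LYP-D3(BJ)/def2-SVP.

Start at the saddle point of the shift onto the substituted carbon. What do you measure there? The two distances from C8, one to the carbon it leaves and one to the carbon it reaches. C8-C6 at the transition state of the shift onto the substituted carbon path, 1.93 Å, is shorter than C8-C5, 1.97 Å. Now take the same two distances on the other path. C8-C7 at the transition state of the shift away from the group path, 1.93 Å, and C8-C5, 1.93 Å, are about the same. Where do the two saddle points stand along their paths? The transition state is central in both paths.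

Now for the energies. The setting, unless another is named: electronic energy, ωB97M-V/def2-TZVP//B3LYP-D3(BJ)/def2-SVP, the gas phase, with a barrier measured from the reactant at its lowest located minimum. How high does each path reach? From the shift away from the group path to the shift onto the substituted carbon path the barrier in electronic energy above the reactant at its lowest located minimum at ωB97M-V/def2-TZVP//B3LYP-D3(BJ)/def2-SVP in the gas phase goes up by 6.3 kcal/mol, from 30.5 kcal/mol to 36.8 kcal/mol. Which of the two does the calculation favour? The shift away from the group path is favoured over the shift onto the substituted carbon path, of the paths computed.

Where do the two saddle points part ways? Begin with the one bond that both paths break. C8-C5 at the transition state of the shift away from the group path, 1.93 Å, is shorter than that bond at the transition state of the shift onto the substituted carbon path, 1.97 Å. And the charges around the moving group? The two paths are about the same in the charge on C8 and the charge on C5, all at the transition state. Turn then to the atoms that do differ, the two carbons that receive the ester group. The computed structures have C7 with a charge of -0.12 e at the transition state of the shift away from the group path, and C6 with a charge of 0.02 e at the transition state of the shift onto the substituted carbon path.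

What about the two products, each set against the reactant you began with? The reaction energy in electronic energy between the reactant and the product, each at its lowest located minimum at ωB97M-V/def2-TZVP//B3LYP-D3(BJ)/def2-SVP in the gas phase on the shift away from the group path, -0.6 kcal/mol, is lower than that on the shift onto the substituted carbon path, 4.2 kcal/mol.

And the two barriers at the level used for the geometries? The barrier in electronic energy above the reactant at its lowest located minimum at B3LYP-D3(BJ)/def2-SVP in the gas phase on the shift onto the substituted carbon path, 34.4 kcal/mol, is higher than that on the shift away from the group path, 29.0 kcal/mol.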